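Let us start with what is on the board before anything moves. The diene is `CO/[CH:3]=[CH:2]/[CH:1]=[CH:4]/C`: C3 carries a methoxy group, C4 carries a methyl group, and C1 and C2 between them carry only hydrogen. The alkyne is `C[C:6]#[C:5]C#N`: C5 carries a cyano group, C6 carries a methyl group, and the two are joined by the triple bond. C3 and C4 are the ends of the diene, and each end has one substituent. The two alkyne carbons also differ from each other. That gives us two ways of joining end to end.

Here is path 1 written out: `CO/[CH:3]=[CH:2]/[CH:1]=[CH:4]/C.C[C:6]#[C:5]C#N>>CO[C@H:3]1[CH:2]=[CH:1][C@@H:4](C)[C:6](C)=[C:5]1C#N`. On this path C4-C6 forms and C3-C5 forms, and the product is `CO[C@H:3]1[CH:2]=[CH:1][C@@H:4](C)[C:6](C)=[C:5]1C#N`. Reading around that ring, the methoxy-bearing carbon stands next to the cyano-bearing carbon, and the two methyl-bearing carbons stand next to each other. On path 2 the alkyne is turned round: C4-C5 forms and C3-C6 forms, giving `CO[C@@H:3]1[CH:2]=[CH:1][C@H:4](C)[C:5](C#N)=[C:6]1C`. In that ring the methoxy-bearing carbon stands next to the alkyne's methyl-bearing carbon, and the cyano-bearing carbon stands next to C4. Each product holds a ring of six carbons. In both, C1-C2 rises to a double bond, C4-C1 and C2-C3 each drop to a single bond, and the triple bond of the alkyne ends up as a ring double bond. What differs between the paths is which alkyne carbon meets which end of the diene.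

Before any number, what would one expect from these structures? The forecaster reasoned that the methoxy group would push electron density onto C4. It reasoned that the cyano group would pull density away from C6. The forecaster argued that the largest frontier orbital coefficients should be matched, and that this match would pair C4 with C6 and C3 with C5. The forecaster thought that path 2 would send a nucleophilic C4 onto the cyano-bearing carbon, and that this mismatch would raise the barrier. The forecaster expected that path 1 would have the lower barrier.

Here the level is ωB97M-V/def2-TZVP//B3LYP-D3(BJ)/def2-SVP in the gas phase, energies are told in electronic energy and a barrier is measured from the separated molecules, save where something else is named. The blind forecast that path 1 would have the lower barrier does not hold: the barrier in electronic energy above the separated molecules at ωB97M-V/def2-TZVP//B3LYP-D3(BJ)/def2-SVP in the gas phase on path 1, 21.9 kcal/mol, and that on path 2, 21.9 kcal/mol, are about the same.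

With that on the board, we walk each path to its saddle point. On both paths the reacting atoms form a ring of six atoms at the transition state. A word on terms: by bond order is meant the Wiberg bond order in the IAO basis, at B3LYP-D3(BJ)/def2-SVP.

Take path 1 and its two new bonds, C4-C6 and C3-C5. C3-C5 at the transition state of path 1, 2.49 Å, is longer than C4-C6, 2.15 Å. Turning from distances to bond orders, C4-C6 has made 38% of its change in bond order at the transition state of path 1, and C3-C5 has made 19% of its change in bond order. C4-C6 is further along than C3-C5 at the transition state of path 1.

Now path 2, with its own pair of new bonds, C4-C5 and C3-C6. C3-C6 at the transition state of path 2, 2.20 Å, is shorter than C4-C5, 2.36 Å. In bond order, C4-C5 has made 27% of its change in bond order at the transition state of path 2, and C3-C6 has made 33% of its change in bond order.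

We now set the two barriers side by side. The barrier in electronic energy above the separated molecules at ωB97M-V/def2-TZVP//B3LYP-D3(BJ)/def2-SVP in the gas phase of path 2 and that of path 1 lie 0.0 kcal/mol apart, which counts as about the same. Path 1 and path 2 lie too close to name a winner.

Next we ask where each saddle point lies along its path. The transition state is early in both paths.

On the product side, we compare the two rings as drawn. The reaction energy in electronic energy between the separate, relaxed molecules of the two sides at ωB97M-V/def2-TZVP//B3LYP-D3(BJ)/def2-SVP in the gas phase on path 2, -58.4 kcal/mol, is lower than that on path 1, -57.3 kcal/mol.

There is another pair of barriers to write up. The barrier in electronic energy above the separated molecules at B3LYP-D3(BJ)/def2-SVP in the gas phase on path 1, 15.4 kcal/mol, and that on path 2, 15.8 kcal/mol, are about the same.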